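`C[S@:5](=[O:7])[CH2:9][CH2:8]c1ccccn1`

Which groups sit at the reacting atoms? The sulfur S5 of `C[S@:5](=[O:7])[CH2:9][CH2:8]c1ccccn1` carries a methyl group, a doubly bonded oxygen O7 and the methylene carbon C9. C9 is joined to C8. C8 carries the hydrogen H8, one further hydrogen and a pyridine ring, attached through the ring carbon next to the nitrogen.

What is drawn as the whole change? The step reads `C[S@:5](=[O:7])[CH2:9][CH2:8]c1ccccn1>>C[S:5][OH:7].c1ccc([CH:8]=[CH2:9])nc1`. As drawn, from left to right, this step is a sulfoxide syn elimination.

Which bonds change? The H8-C8 bond breaks and the H8-O7 bond forms, with H8 passing from carbon to oxygen. The C9-S5 bond breaks in the same step, and the one molecule comes apart into two.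

What is new on the right-hand side? In `C[S:5][OH:7]`, S5 has lost C9, S5-O7 has dropped to a single bond and O7 now bears the former H8. In `[CH2:9]=[CH:8]c1ccccn1`, C8-C9 rises to a double bond, which gives the pyridine ring a vinyl group.

On geometries from B3LYP-D3(BJ)/def2-SVP throughout: electronic energies in the gas phase, with barriers from the reactant at its lowest located minimum.

From B3LYP/def2-SVP to B3LYP-D3(BJ)/def2-SVP this step's barrier goes from 20.5 kcal/mol to 21.6 kcal/mol: by +1.1 kcal/mol. The class's own record, 65 steps computed alike: a median move of +0.7 kcal/mol, eight of ten from -0.3 kcal/mol to +1.4 kcal/mol: this step lies inside that span. A median move of +0.7 kcal/mol is less than the scatter around it: the allowance counts for more than the median; the barrier at B3LYP-D3(BJ)/def2-SVP of a next step computed alike is estimated by its barrier at B3LYP/def2-SVP with the class's median added, give or take 1.0 kcal/mol: the sum lay that near in eight of ten or more of the steps counted. Taken as it is, this step's barrier at B3LYP/def2-SVP misses the one at B3LYP-D3(BJ)/def2-SVP by 1.1 kcal/mol; with the median added it reads 21.2 kcal/mol and misses by 0.4 kcal/mol: within the allowance. The 65 steps counted include this step. A basis as small as def2-SVP describes oxidised sulfur poorly. This step's barrier is better taken from ωB97M-V/def2-TZVP, which on the same geometries gives 32.3 kcal/mol.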